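Both sides of this step share one drawing, with the same atoms, the same bonds and the same rings. The molecule is this amide: `c1(-c2ccccc2)c[c:4]([NH:7][C:5](=[O:2])[C:1]2CCCC[CH:3]=2)n(-c2ccccc2)n1`. Carbonyl carbon C5 holds O2 and is bonded through C1 to a cyclohexene ring, whose double bond is C1-C3. C5 is also bonded to N7, which carries H7 and the pyrazole carbon C4. One phenyl group sits on the ring nitrogen bonded to C4, and a second sits on the opposite side of the pyrazole. The step is a rotation around the bond from carbon to nitrogen of an N-aryl amide. The axis is C5-N7, with O2 and C1 on its carbon end and H7 and C4 on its nitrogen end. OrbMol v2 (a neural network potential) produced both geometries and energies.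

The drawing leaves several questions open. How far does C5-N7 stretch at the top? Does N7 keep its three bonds in one plane there? Does the carbonyl respond to the turn, and does the cyclohexene keep its line with it? Does the pyrazole stay still? What does the crossing cost, and how do the two ends compare?

At the outset C4 stands on the side of O2, and at the finish H7 does. The dihedral angle O2-C5-N7-H7 passes from about -175° through 71° at the top to about 0°. The torsion O2-C5-N7-C4 goes from about 0° through -59° at the top to about -155°. At the top C4 and H7 straddle the carbonyl plane and lean toward O2. C5-N7 reads 1.46 Å at the top, against 1.38 Å at the outset and 1.39 Å at the finish. The angle sum at N7 moves from 360° through about 340° at the top to 356°. C5-O2 is 1.21 Å at the outset, 1.20 Å at the top and 1.21 Å at the finish. C5-C1 passes from 1.50 Å at the outset to 1.49 Å at the top and to 1.50 Å at the finish. At the outset the tilt about C5-C1, counted from flat, is about 10°, at the top about 5°, at the finish about 40°. A turn about N7-C4 comes with the motion.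

The potential approximates ωB97M-V with def2-TZVPD. The walk now turns from shape to energy along this same path. The zero is the starting form, with gas-phase electronic energy. The crossing from the outset to the top costs a 13.6 kcal/mol barrier. The path began from one initial conformer. The end lies at 0.6 kcal/mol against the start, which counts as level. Only one of the two ways over the top was computed.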